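In `C[C@H:3](N)[CH2:7][C:9](=O)O>>C[C:3](N)=[CH2:7].O=[CH:9]O`, the groups at the reacting atoms can be read directly from the drawing: C3 carries an amino group, a methyl group and H3, C7 is a methylene group between C3 and C9, and C9 is the carbon of a carboxylic acid group. The class of this step gathers steps that start from one molecule, drawn from two public data sets and recomputed alike, in each of which, as here, a carbon-hydrogen bond forms, a carbon-carbon bond breaks, a carbon-hydrogen bond breaks and a carbon-carbon single bond becomes a double bond. The class takes in which changing bonds share an atom and leaves out all else in a structure; in size the members go up to 10 non-hydrogen atoms. The reactant `C[C@H:3](N)[CH2:7][C:9](=O)O` is a beta-amino acid, and C3 is its stereocentre, drawn with one defined configuration. Hydrogen H3 passes from C3 to C9: the C9-H3 bond forms and the C3-H3 bond breaks. The C7-C9 bond breaks as well, and this separates the carboxylic acid carbon from the rest of the chain. At the saddle point, C3, H3, C9 and C7 form a ring of four atoms. Two molecules result. One is `[CH2:7]=[C:3](C)N`, an enamine with C3-C7 as its new double bond, in which C3 now bears no hydrogen and C7 is a methylene end. The other is `O=[CH:9]O`, formic acid, in which C9 now bears the former H3. On geometries from B3LYP-D3(BJ)/def2-SVP throughout: electronic energies in the gas phase, with barriers from the minimum at the reactant end of the path. 70.0 kcal/mol at B3LYP/def2-SVP, 69.4 kcal/mol at B3LYP-D3(BJ)/def2-SVP: this step's barrier moves by -0.6 kcal/mol between the two. Of its class 309 steps are computed alike: for them that move has a median of -0.2 kcal/mol, and eight of ten lie between -0.6 kcal/mol and +0.3 kcal/mol: this step lies at the lower edge of that span. In the median the class hardly moves, by -0.2 kcal/mol: what matters is the allowance; for a next step computed alike expect the barrier at B3LYP-D3(BJ)/def2-SVP within 0.5 kcal/mol of its barrier at B3LYP/def2-SVP plus the class's median: the sum lay that near in eight of ten or more of the steps counted. Taken as it is, this step's barrier at B3LYP/def2-SVP misses the one at B3LYP-D3(BJ)/def2-SVP by 0.6 kcal/mol; the class's median added gives a sum of 69.8 kcal/mol, 0.4 kcal/mol away: within the allowance. This step is itself among the 309 steps counted.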